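`C=CC[N+:8](=[CH2:1])[O-:4].C[C:3](C(F)(F)F)=[CH2:6]`

I start with the ring of reacting atoms at the saddle point. It has five members: C1, N8, O4, C3, C6. Three come from `C=CC[N+:8](=[CH2:1])[O-:4]`, namely C1, N8 and O4. Two come from `C[C:3](C(F)(F)F)=[CH2:6]`, namely C3 and C6.

Now I read the groups. N8 carries a formal positive charge, O4 a formal negative one. N8 also holds the allyl group, which keeps its own double bond on both sides of the arrow. C1 is a methylene end. On the alkene, C6 is the methylene end. C3 bears the methyl group and the trifluoromethyl group.

Which bonds must change? C1-C6 forms. O4-C3 forms. C1-N8 drops to a single bond. C6-C3 drops to a single bond. The product is `C=CC[N:8]1[CH2:1][CH2:6][C@@:3](C)(C(F)(F)F)[O:4]1`, and the formal charges are gone. C3 is now a stereocentre bonded to O4. The calculation has the saddle point as endo. Endo and exo go by the alkene's methyl group here, and not by its trifluoromethyl group.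

I fix the convention now: what follows is electronic energy at B3LYP-D3(BJ)/def2-SVP in the gas phase wherever nothing else is named, with each barrier counted from the separated molecules. That is also the level at which the saddle point and the minima were optimised. Every other level is a single point on those geometries.

How high is the barrier at the geometry's own level? How far does the number differ at the other levels?

I take the geometry's own level as my start, where the calculation finds a 6.1 kcal/mol barrier in electronic energy above the separated molecules at B3LYP-D3(BJ)/def2-SVP in the gas phase. The same step comes with a reaction energy of -34.9 kcal/mol in electronic energy between the separate, relaxed molecules of the two sides at B3LYP-D3(BJ)/def2-SVP in the gas phase.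

Next I keep the functional's name and change the basis set. The single points give a 12.4 kcal/mol barrier in electronic energy above the separated molecules at B3LYP-D3(BJ)/def2-TZVP//B3LYP-D3(BJ)/def2-SVP in the gas phase. As for the shift, set against B3LYP-D3(BJ)/def2-SVP, B3LYP-D3(BJ)/def2-TZVP//B3LYP-D3(BJ)/def2-SVP raises the barrier, counted from the separated molecules, by 6.2 kcal/mol, both in electronic energy in the gas phase. The two sides are then separated by a reaction energy of -26.5 kcal/mol in electronic energy between the separate, relaxed molecules of the two sides at B3LYP-D3(BJ)/def2-TZVP//B3LYP-D3(BJ)/def2-SVP in the gas phase.

One level is left. Here the computed result is a 13.1 kcal/mol barrier in electronic energy above the separated molecules at M06-2X/def2-TZVP//B3LYP-D3(BJ)/def2-SVP in the gas phase. For product against reactants I note a reaction energy of -36.8 kcal/mol in electronic energy between the separate, relaxed molecules of the two sides at M06-2X/def2-TZVP//B3LYP-D3(BJ)/def2-SVP in the gas phase. As for the shift here, set against B3LYP-D3(BJ)/def2-SVP, M06-2X/def2-TZVP//B3LYP-D3(BJ)/def2-SVP raises the barrier, counted from the separated molecules, by 7.0 kcal/mol, both in electronic energy in the gas phase.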